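`N#CC[C@@H:9]1[CH2:1][CH:6]=[N:3]1`

Start with what hangs on each ring atom. C9 carries one hydrogen and a side chain, a methylene with the cyano group at its end. C1, next to it, is a bare methylene with two hydrogens. C6 carries one hydrogen and is double-bonded to N3, and N3 closes back onto C9, so the ring has four atoms. C9 is also the one stereocentre in the drawing. The reaction as drawn is `N#CC[C@@H:9]1[CH2:1][CH:6]=[N:3]1>>N#CC/[CH:9]=[N:3]/[CH:6]=[CH2:1]`. As drawn, from left to right, this step is a four-electron ring opening of a 1-azetine.

Now read the two sides against each other. On the right the ring is gone: an open chain runs from C9 through N3 and C6 to C1, and the side chain stays on C9 with its cyano group untouched. No hydrogen moves: C1 keeps two, C6 keeps one and C9 keeps one. N3 carries none on either side, and it stays bonded to both C6 and C9. C1 loses its link to C9 and keeps its link to C6. C9 loses its link to C1 and keeps the side chain. C1-C9 breaks, and it is the one bond that breaks. N3-C9 rises to a double bond, C1-C6 rises to a double bond, and C6-N3 drops to a single bond. On the right the stereocentre is gone.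

Now the path itself. What follows is electronic energy at B3LYP-D3(BJ)/def2-SVP in the gas phase wherever nothing else is named, with each barrier counted from the minimum at the reactant end of the path. Bond orders are Wiberg bond orders in the IAO basis and charges are IAO charges.

Look at the distance between C1 and C9: at 2% of the stretch of the path in which the bonds change the electronic energy at B3LYP-D3(BJ)/def2-SVP in the gas phase is 14.8 kcal/mol above the minimum at the reactant end of the path, with C1-C9 at 1.77 Å (bond order 0.93).

Where on this path does the transition state lie? The transition state comes at 40% of the stretch of the path in which the bonds change. How high does it stand? The climb comes out as a barrier of 32.9 kcal/mol in electronic energy above the minimum at the reactant end of the path at B3LYP-D3(BJ)/def2-SVP in the gas phase. Next to it stands a barrier of 35.7 kcal/mol in electronic energy above the minimum at the reactant end of the path at ωB97M-V/def2-TZVP//B3LYP-D3(BJ)/def2-SVP in the gas phase.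

How far have the bond changes come at that point? Judged by how far the bond changes have come, the transition state is central. In how many stages do C1-C9 and the other three bonds change? Along the path the bonds change in one stage. Where does C1-C9 stand in its own change? C1-C9 is half changed at 44% of the stretch of the path in which the bonds change.

Now C1-C9 once more, past the transition state: at 48% of the stretch of the path in which the bonds change the electronic energy at B3LYP-D3(BJ)/def2-SVP in the gas phase is 31.6 kcal/mol above the minimum at the reactant end of the path, with C1-C9 at 2.17 Å (bond order 0.45).

At 48% of that stretch the path is not yet at its end: the energy there lies 38.1 kcal/mol above the minimum at the product end of the path. The step as a whole comes with a -6.5 kcal/mol reaction energy in electronic energy between the minima at the two ends of the path at B3LYP-D3(BJ)/def2-SVP in the gas phase.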